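Formyl member: `O=C[C:5]1=[C:9](c2ccccc2)[CH2:7][N:8]=[N:6][CH2:1]1>>O=C[C:5]([C:9](c1ccccc1)=[CH2:7])=[CH2:1].[N:8]#[N:6]`

Trifluoromethyl member: `FC(F)(F)[C:5]1=[C:9](c2ccccc2)[CH2:7][N:8]=[N:6][CH2:1]1>>FC(F)(F)[C:5]([C:9](c1ccccc1)=[CH2:7])=[CH2:1].[N:8]#[N:6]`

The two reactions shown share their class: either one, taken from left to right as drawn, is a retro-Diels-Alder loss of dinitrogen from a 3,6-dihydropyridazine to a diene.

One swap separates the two: the formyl member has a formyl group on C5, and the trifluoromethyl member has a trifluoromethyl group on that same carbon. This account of the ring and its bonds goes for both members.

Left-hand side: one molecule, with a six-membered ring. Its ring atoms, in sequence, are C1, C5, C9, C7, N8 and N6, and N6 closes back onto C1. The ring's two double bonds are C9-C5 and N6-N8.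

Right-hand side: two separate molecules, the open-chain diene and dinitrogen. The diene's carbon chain reads C1, C5, C9, C7, and N6 and N8 now make up the dinitrogen.

Gone on the right: C7-N8 and C1-N6, the two bonds tying the nitrogens to carbon, so the ring is open. New on the right: a double bond at C7-C9 and one at C5-C1, both single on the left, and a triple bond at N6-N8, double on the left. C9-C5 is double on the left and single on the right.

Where the swapped group sits: on C5 on each side, so directly on an atom whose bonds change, as C5 is an end of both C5-C1 and C9-C5. On the left, C5 is a ring carbon next to C1, which carries N6. On the right, C5 is an inner carbon of the diene, and C1 is a terminal methylene next to it.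

What is compared throughout is the electronic reaction energy at B3LYP-D3(BJ)/def2-SVP; reactants and products keep their gas-phase structures, and the solvent model is applied to these in a single-point calculation; two reaction energies within 1.0 kcal/mol of each other are too close to call; otherwise the more negative one is named as the lower; for both members the reaction energy is taken between the separate, relaxed molecules of the two sides, right-hand side less left-hand side.

In the gas phase the formyl member shows a reaction energy of -26.6 kcal/mol, the trifluoromethyl member one of -29.3 kcal/mol: a difference of 2.7 kcal/mol, and the trifluoromethyl member lies lower.

In a conductor-like polarizable continuum model of toluene the reaction energy of the formyl member is -24.3 kcal/mol and that of the trifluoromethyl member -27.2 kcal/mol; the trifluoromethyl member's reaction energy is the lower of the two, by 2.9 kcal/mol.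

The difference, the trifluoromethyl member's reaction energy less the formyl member's, is what a formal exchange would cost or give: the trifluoromethyl member's reaction forwards together with the formyl member's backwards.

Putting the conductor-like model of toluene in place of the gas phase shifts the formyl member's reaction energy by +2.3 kcal/mol and the trifluoromethyl member's by +2.1 kcal/mol: the difference goes from -2.7 kcal/mol to -2.9 kcal/mol, a change of 0.2 kcal/mol.

In this class, where 315 pairs of 253 reactions are counted, one reaction energy shifts by 1.7 kcal/mol and a pair's difference by 0.2 kcal/mol (median sizes); in eight pairs out of ten the difference changes by 0.4 kcal/mol at most; a lower member can be named in the gas phase in 240 pairs: in the conductor-like model of toluene the same member is lower in 233, the other in none, and the call is too close in 7; this pair is part of that count.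

Looking ahead to the next pair of this class, no correction is applied: the difference in the gas phase is taken over in the conductor-like model of toluene, and eight times out of ten that misses by 0.4 kcal/mol or less; the ranking is kept in 233 of 240 ranked pairs; for a single reaction energy the median shift is 1.7 kcal/mol, two times the difference's 0.2 kcal/mol or more; the counts compare one setting with the other and give no verdict on the continuum model.

The rule, applied to this pair, misses by 0.2 kcal/mol, within the 0.4 kcal/mol allowed; in the gas phase as in the conductor-like model of toluene, the lower reaction energy belongs to the trifluoromethyl member.

How often such an estimate holds was counted on some computed cases of the class; for further cases it may hold less often.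

B3LYP-D3(BJ)/def2-SVP puts the gas-phase reaction energies too high: on the same geometries ωB97M-V/def2-TZVP gives -33.1 kcal/mol for the formyl member and -35.8 kcal/mol for the trifluoromethyl member.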